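Look first at what sits around the reacting atoms. In `C=CC[N+:3](=[CH2:9])[O-:6]` the nitrogen N3 carries a formal positive charge, the oxygen O6 a formal negative one, and C9 is a bare methylene end. The only other group on N3 is an allyl chain. In `O=C(C(F)(F)F)[CH:2]=[CH2:8]` the alkene runs from C2 to the methylene end C8, and C2 bears a ketone carbonyl whose other side holds a trifluoromethyl group. Which bonds must be made? C9-C2 forms and O6-C8 forms. That joins the two molecules into the ring of `C=CC[N:3]1[CH2:9][C@@H:2](C(=O)C(F)(F)F)[CH2:8][O:6]1`, with the acyl group on C2. At the saddle point the reacting atoms make a ring of five atoms, in the exo arrangement, with the ketone carbonyl s-cis to the reacting C2-C8 double bond.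

How high would you place the climb, with the structures alone in front of you? The forecaster reasoned that the nitrone, having no substituent on its carbon, should approach freely, and that the allyl group should matter little. The forecaster argued that the trifluoromethyl ketone should make the alkene a very strong acceptor, so that the gap between the alkene's empty orbital and the nitrone's filled orbital should be narrow. It therefore expected a barrier toward the bottom of the range for additions of this class. For the energy of the reaction, the forecaster reasoned that pi bonds would be traded for two sigma bonds in an unstrained ring, so the step should release a good deal of energy.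

Before any energy, you need the convention: energies are given in electronic energy at ωB97M-V/def2-TZVP//B3LYP-D3(BJ)/def2-SVP in the gas phase, unless something else is named, and a barrier is counted from the separated molecules. With that fixed, the calculation finds a barrier of 2.2 kcal/mol in electronic energy above the separated molecules at ωB97M-V/def2-TZVP//B3LYP-D3(BJ)/def2-SVP in the gas phase. On the height of the climb, the blind forecast of 9.0 kcal/mol for the barrier in electronic energy above the separated molecules at ωB97M-V/def2-TZVP//B3LYP-D3(BJ)/def2-SVP in the gas phase was 6.8 kcal/mol too high. Across the step as a whole you get a reaction energy in electronic energy between the separate, relaxed molecules of the two sides at ωB97M-V/def2-TZVP//B3LYP-D3(BJ)/def2-SVP in the gas phase that comes to -33.6 kcal/mol. The blind forecast of -28.0 kcal/mol for the reaction energy in electronic energy between the separate, relaxed molecules of the two sides at ωB97M-V/def2-TZVP//B3LYP-D3(BJ)/def2-SVP in the gas phase was 5.6 kcal/mol too high.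

Is that barrier the only number this saddle point can carry? Keep the geometries and change the level: the barrier in electronic energy above the separated molecules in the gas phase, always with the saddle point and the minima on both sides as optimised at B3LYP-D3(BJ)/def2-SVP, comes to -2.2 kcal/mol at B3LYP-D3(BJ)/def2-SVP, 4.8 kcal/mol at B3LYP/6-31G(d), -2.3 kcal/mol at M06-2X/6-31G(d), 4.4 kcal/mol at ωB97X-D/def2-TZVP and 2.2 kcal/mol at ωB97M-V/def2-TZVP. Now set each against the geometry's own level. One case is this: in electronic energy in the gas phase, the change from B3LYP-D3(BJ)/def2-SVP to B3LYP/6-31G(d)//B3LYP-D3(BJ)/def2-SVP raises the barrier, counted from the separated molecules, by 6.9 kcal/mol. Next, in electronic energy in the gas phase, the change from B3LYP-D3(BJ)/def2-SVP to M06-2X/6-31G(d)//B3LYP-D3(BJ)/def2-SVP moves the barrier, counted from the separated molecules, by 0.1 kcal/mol, which counts as about the same. And then in electronic energy in the gas phase, the change from B3LYP-D3(BJ)/def2-SVP to ωB97X-D/def2-TZVP//B3LYP-D3(BJ)/def2-SVP raises the barrier, counted from the separated molecules, by 6.5 kcal/mol.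

What does a surrounding medium do? For acetonitrile, going from the gas phase to a conductor-like polarizable continuum model of acetonitrile at B3LYP-D3(BJ)/def2-SVP, in electronic energy, raises the barrier, counted from the separated molecules, by 1.7 kcal/mol, while going from the gas phase to the SMD (solvation model based on density) continuum model of acetonitrile at B3LYP-D3(BJ)/def2-SVP, in electronic energy, moves the barrier, counted from the separated molecules, by 0.7 kcal/mol, which counts as about the same. For toluene, going from the gas phase to a conductor-like polarizable continuum model of toluene at B3LYP-D3(BJ)/def2-SVP, in electronic energy, moves the barrier, counted from the separated molecules, by 0.9 kcal/mol, which counts as about the same, and going from the gas phase to the SMD (solvation model based on density) continuum model of toluene at B3LYP-D3(BJ)/def2-SVP, in electronic energy, moves the barrier, counted from the separated molecules, by 0.5 kcal/mol, which counts as about the same.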